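What separates the chair path from the boat path when `C=COC/C=C/CC#N` rearranges, and how high does each one come?

Start with the drawing, with the reacting atoms numbered: `N#CC/[CH:6]=[CH:5]/[CH2:7][O:2][CH:1]=[CH2:3]`. C3 is the bare methylene end of a vinyl group, and C1, the other carbon of that vinyl group, carries the ether oxygen O2. On its other side O2 is joined to C7, a methylene carbon. C7 is bonded to C5, and C5 is doubly bonded to C6 in a trans alkene. C6 carries a cyanomethyl group, and the cyano group lies outside the chain of reacting atoms. No other substituent sits on that chain.

Now walk along the chain: C3, C1, O2, C7, C5, C6. Its two ends are C3 and C6, so a new bond between them closes the ring, and the reacting atoms form a ring of six atoms at the transition state. The new bond C3-C6 forms and O2-C7 breaks. C1-O2 rises to a double bond, and C7-C5 rises to a double bond. C3-C1 drops to a single bond, and C5-C6 drops to a single bond.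

Both paths make and break exactly these bonds. They go by different names: on one path the six-atom ring is a chair, on the other a boat. The drawn products are mirror images, and the configuration drawn at C6 is arbitrary, since each path gives both enantiomers: the chair path is drawn leading to `C=C[C@@H](CC#N)CC=O`, and the boat path to `C=C[C@H](CC#N)CC=O`.

What would one expect from the structures alone? The forecaster reasoned that the chair would stagger the forming and breaking bonds around the ring. It reasoned that the boat would eclipse the two partial double bonds across the ring. The forecaster judged that nothing in this substrate would pull toward the boat. The cyanomethyl group was expected to have a small influence on the gap. The forecaster expected that the chair transition state would lie below the boat, and it guessed a size for the gap.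

Energies are given in electronic energy at ωB97M-V/def2-TZVP//B3LYP-D3(BJ)/def2-SVP in the gas phase, unless something else is named, and a barrier is counted from the reactant at its lowest located minimum. The blind forecast that the chair path would have the lower barrier holds: the barrier in electronic energy above the reactant at its lowest located minimum at ωB97M-V/def2-TZVP//B3LYP-D3(BJ)/def2-SVP in the gas phase on the boat path, 38.0 kcal/mol, is higher than that on the chair path, 34.5 kcal/mol. On the size of the gap: the blind forecast of 5.0 kcal/mol for the gap by which the chair path would lie below the other, both barriers taken in electronic energy above the reactant at its lowest located minimum at ωB97M-V/def2-TZVP//B3LYP-D3(BJ)/def2-SVP in the gas phase, came out 1.5 kcal/mol too large, which counts as a hit.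

In the calculation, the barrier in electronic energy above the reactant at its lowest located minimum at ωB97M-V/def2-TZVP//B3LYP-D3(BJ)/def2-SVP in the gas phase of the chair path lies 3.5 kcal/mol below that of the boat path, and the chair path is favoured over the boat path, of the paths computed.

Now we step inside the two transition states, and a word on terms comes at the start: charges are IAO charges and bond orders are Wiberg bond orders in the IAO basis, at B3LYP-D3(BJ)/def2-SVP. On where each saddle point sits along its path, the transition state is central in both paths.

Then take the bond that breaks and the bond that forms. O2-C7 is further along than C3-C6 at the chair transition state, and at the boat transition state, O2-C7 is further along than C3-C6. Setting the two paths side by side, the two paths are about the same in the share of its change in bond order that C3-C6 has made, the share of its change in bond order that O2-C7 has made, the charge on O2, the charge on C7 and the charge on C6, all at the transition state.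

One atom still to look at is C3, the methylene end of the vinyl group. The calculation shows C3 with a charge of -0.33 e at the chair transition state and C3 with a charge of -0.35 e at the boat transition state.

Then the product side: the reaction energy in electronic energy between the separate, relaxed molecules of the two sides at ωB97M-V/def2-TZVP//B3LYP-D3(BJ)/def2-SVP in the gas phase on the boat path, -18.1 kcal/mol, and that on the chair path, -18.1 kcal/mol, are about the same.

Last, a second pair of barriers: the barrier in electronic energy above the reactant at its lowest located minimum at B3LYP-D3(BJ)/def2-SVP in the gas phase on the chair path, 29.4 kcal/mol, is lower than that on the boat path, 32.0 kcal/mol.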